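Two paths leave the same pair of molecules, the nitrone `COc1cccc(/[CH:1]=[N+:9](/C)[O-:2])c1` and propyne `C[C:5]#[CH:3]`. In the nitrone, C1 bears the methoxyphenyl ring and a hydrogen, N9 bears a methyl group and a formal positive charge, and O2 bears a formal negative charge. In propyne, C5 carries the methyl group and C3 carries a hydrogen. Each partner has two different reacting ends, so two pairings are open, and each pairing makes two new bonds in the drawing.

The substituted carbon at carbon path is drawn as `COc1cccc(/[CH:1]=[N+:9](/C)[O-:2])c1.C[C:5]#[CH:3]>>COc1cccc([C@@H:1]2[N:9](C)[O:2][CH:3]=[C:5]2C)c1`: C1-C5 and O2-C3 form, and the product `COc1cccc([C@H:1]2[C:5](C)=[CH:3][O:2][N:9]2C)c1` has its methyl group on the ring carbon bonded to C1. The substituted carbon at oxygen path is drawn as `COc1cccc(/[CH:1]=[N+:9](/C)[O-:2])c1.C[C:5]#[CH:3]>>COc1cccc([C@H:1]2[N:9](C)[O:2][C:5](C)=[CH:3]2)c1`: C1-C3 and O2-C5 form, and in the product `COc1cccc([C@@H:1]2[CH:3]=[C:5](C)[O:2][N:9]2C)c1` the methyl group stands on the ring carbon bonded to O2. Each product contains a five-membered ring with one nitrogen and one oxygen. On both paths C1-N9 drops to a single bond and C3-C5 drops from a triple to a double bond. At each transition state the reacting atoms form a ring of five atoms.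

Three questions are open. How far have the new bonds come at each transition state? Which path has the lower barrier, and by how much? Where do the two transition states differ?

The new bonds come first, and by bond order is meant the Wiberg bond order in the IAO basis, by charge the IAO charge, at B3LYP-D3(BJ)/def2-SVP. Take the path that joins C1 to C5. C1-C5 has covered 33% of the way to its product bond order at the transition state of the substituted carbon at carbon path, and O2-C3 has covered 34% of the way to its product bond order. Now take the path that joins C1 to C3. C1-C3 has covered 36% of the way to its product bond order at the transition state of the substituted carbon at oxygen path, and O2-C5 has covered 30% of the way to its product bond order.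

The heights of the two transition states are the next matter. Here the level is ωB97M-V/def2-TZVP//B3LYP-D3(BJ)/def2-SVP in the gas phase, energies are told in electronic energy and a barrier is measured from the separated molecules, save where something else is named. In the calculation, from the substituted carbon at carbon path to the substituted carbon at oxygen path the barrier in electronic energy above the separated molecules at ωB97M-V/def2-TZVP//B3LYP-D3(BJ)/def2-SVP in the gas phase goes down by 2.9 kcal/mol, from 18.8 kcal/mol to 15.9 kcal/mol. On this comparison, the substituted carbon at oxygen path is favoured over the substituted carbon at carbon path, of the paths computed. Turning to the products of the two pairings, the reaction energy in electronic energy between the separate, relaxed molecules of the two sides at ωB97M-V/def2-TZVP//B3LYP-D3(BJ)/def2-SVP in the gas phase on the substituted carbon at carbon path, -44.5 kcal/mol, is higher than that on the substituted carbon at oxygen path, -46.9 kcal/mol.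

What, then, can be said of the two transition states side by side? Their position along the reaction coordinate is one matter: the transition state is early in both paths. The balance between the new bonds is another, and the calculation speaks to it for one pairing: at the transition state of the substituted carbon at carbon path, O2-C3 and C1-C5 are about equally far along.

The charges give a further view of the reacting atoms. At the carbon end of the nitrone, the charge on C1 at the transition state of the substituted carbon at carbon path, -0.04 e, and that at the transition state of the substituted carbon at oxygen path, -0.02 e, are about the same. At the oxygen end, the charge on O2 at the transition state of the substituted carbon at oxygen path, -0.45 e, is more negative than that at the transition state of the substituted carbon at carbon path, -0.41 e. The alkyne carbons come next, and the calculation has -0.08 e on C5 at the transition state of the substituted carbon at carbon path beside -0.16 e on C3. The rival transition state has -0.28 e on C3 at the transition state of the substituted carbon at oxygen path beside 0.04 e on C5.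

Last comes the geometry's own level: the barrier in electronic energy above the separated molecules at B3LYP-D3(BJ)/def2-SVP in the gas phase on the substituted carbon at carbon path, 14.7 kcal/mol, is higher than that on the substituted carbon at oxygen path, 12.0 kcal/mol.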